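Two groups sit right at the reacting atoms in `CS(=O)(=O)[C:6]([CH:1]=[CH2:9])=[CH2:8].c1coc(C[CH:5]=[O:2])c1>>CS(=O)(=O)[C:6]1=[CH:1][CH2:9][C@@H:5](Cc2ccco2)[O:2][CH2:8]1`. A methylsulfonyl group stands on C6, the inner diene carbon bonded to both C1 and C8. The methylene end C8 sits next to it, and the other methylene end, C9, hangs on C1. In the second molecule the aldehyde carbon C5 carries a hydrogen, the oxygen O2 and a methylene link to a furan ring.

Reading across the arrow, C9-C5 forms and C8-O2 forms, so two new bonds close a six-membered ring of C6, C1, C9, C5, O2 and C8. C1-C6 rises to a double bond, while C9-C1, C6-C8 and C5-O2 each drop to a single bond. In the product the sulfonyl group remains on C6, and the furan arm stands on C5, next to the ring oxygen.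

The step drawn here, read from left to right, is a hetero-Diels-Alder reaction of a diene with a heterodienophile.

The saddle point and the minima on both sides were optimised at B3LYP-D3(BJ)/def2-SVP, and every other level is a single point on those geometries. In the calculation the saddle point is exo, with the reacting atoms in a ring of six atoms. What does each other level do to the barrier? How high does the barrier stand at each one? And what of the reaction energy?

What follows is electronic energy at B3LYP-D3(BJ)/def2-SVP in the gas phase, with each barrier counted from the separated molecules, wherever nothing else is named.

Begin by keeping the basis set of the geometry level and swapping the functional: from B3LYP-D3(BJ)/def2-SVP to PBE0-D3(BJ)/def2-SVP//B3LYP-D3(BJ)/def2-SVP the barrier, counted from the separated molecules, falls by 1.6 kcal/mol; both barriers are in electronic energy in the gas phase. A second functional on that same basis set gives this step: from B3LYP-D3(BJ)/def2-SVP to ωB97X-D/def2-SVP//B3LYP-D3(BJ)/def2-SVP the barrier, counted from the separated molecules, rises by 3.5 kcal/mol; both barriers are in electronic energy in the gas phase. Now keep that functional and take a new basis set: from B3LYP-D3(BJ)/def2-SVP to ωB97X-D/6-311+G(d,p)//B3LYP-D3(BJ)/def2-SVP the barrier, counted from the separated molecules, rises by 5.0 kcal/mol; both barriers are in electronic energy in the gas phase. With one further basis set on it, from B3LYP-D3(BJ)/def2-SVP to ωB97X-D/def2-TZVP//B3LYP-D3(BJ)/def2-SVP the barrier, counted from the separated molecules, rises by 6.6 kcal/mol; both barriers are in electronic energy in the gas phase. That last basis set also appears under one more functional: from B3LYP-D3(BJ)/def2-SVP to ωB97M-V/def2-TZVP//B3LYP-D3(BJ)/def2-SVP the barrier, counted from the separated molecules, rises by 5.3 kcal/mol; both barriers are in electronic energy in the gas phase.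

Now the barriers themselves, level by level. The starting point for this step is a barrier that comes to 15.0 kcal/mol in electronic energy above the separated molecules at B3LYP-D3(BJ)/def2-SVP in the gas phase. The first single point has a barrier that comes to 13.4 kcal/mol in electronic energy above the separated molecules at PBE0-D3(BJ)/def2-SVP//B3LYP-D3(BJ)/def2-SVP in the gas phase. The second has a barrier that comes to 18.5 kcal/mol in electronic energy above the separated molecules at ωB97X-D/def2-SVP//B3LYP-D3(BJ)/def2-SVP in the gas phase. With the new basis set the calculation arrives at a barrier that comes to 20.0 kcal/mol in electronic energy above the separated molecules at ωB97X-D/6-311+G(d,p)//B3LYP-D3(BJ)/def2-SVP in the gas phase. The one after that stands at a barrier that comes to 21.6 kcal/mol in electronic energy above the separated molecules at ωB97X-D/def2-TZVP//B3LYP-D3(BJ)/def2-SVP in the gas phase. The closing level of the series has a barrier that comes to 20.3 kcal/mol in electronic energy above the separated molecules at ωB97M-V/def2-TZVP//B3LYP-D3(BJ)/def2-SVP in the gas phase.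

What about the whole step, from the diene and the aldehyde to the finished ring? The balance starts from a -30.4 kcal/mol reaction energy in electronic energy between the separate, relaxed molecules of the two sides at B3LYP-D3(BJ)/def2-SVP in the gas phase. In the same order of levels come a -39.2 kcal/mol reaction energy in electronic energy between the separate, relaxed molecules of the two sides at PBE0-D3(BJ)/def2-SVP//B3LYP-D3(BJ)/def2-SVP in the gas phase and a -36.4 kcal/mol reaction energy in electronic energy between the separate, relaxed molecules of the two sides at ωB97X-D/def2-SVP//B3LYP-D3(BJ)/def2-SVP in the gas phase. Then the series continues with a -32.2 kcal/mol reaction energy in electronic energy between the separate, relaxed molecules of the two sides at ωB97X-D/6-311+G(d,p)//B3LYP-D3(BJ)/def2-SVP in the gas phase and a -31.6 kcal/mol reaction energy in electronic energy between the separate, relaxed molecules of the two sides at ωB97X-D/def2-TZVP//B3LYP-D3(BJ)/def2-SVP in the gas phase. The series closes on a -32.4 kcal/mol reaction energy in electronic energy between the separate, relaxed molecules of the two sides at ωB97M-V/def2-TZVP//B3LYP-D3(BJ)/def2-SVP in the gas phase.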